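The drawn structures come before anything else: `O=C(NCC1([OH:2])CCCCC1)c1cc(-n2ncc(=O)[nH]c2=O)ccc1Cl.CC(C)[C:3](=O)[n+:9]1ccc(N2CCCC2)cc1.CC(C)[C:4](=O)[O-:6]>>CC(C)[C:3](=O)[O:2]C1(CNC(=O)c2cc(-n3ncc(=O)[nH]c3=O)ccc2Cl)CCCCC1.CC(C)[C:4](=O)[OH:6].c1c[n:9]ccc1N1CCCC1`. I read the left side. The substrate carries a hydroxyl group, O2-H2, on a carbon of a six-membered ring. The isobutyryl pyrrolidinopyridinium has its carbonyl carbon C3 bonded to the ring nitrogen N9, and N9 bears the positive charge. The isobutyrate bears the negative charge on O6. Now I read the right side. There is an ester, with O2 bonded to C3. There is an acid, with the former H2 on O6. There is a neutral pyridine, with N9 free of the acyl group. So O2-C3 forms and H2-O6 forms. C3-N9 breaks and O2-H2 breaks. I leave the amide and the chlorinated ring out of my tracking.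

What happens here is an acyl transfer from an acyl pyridinium ion to an alcohol, with a carboxylate taking the proton.

I want the forecast before any number. The forecaster had the drawings, the bonds that change, the method and what was asked, but no number. The forecaster reasoned that the reactants should lie in the gas phase as a tightly bound ion pair. It thought this binding should raise the barrier, because the carboxylate would have to stay close during the attack. It expected the pyridinium to be a very reactive acyl donor and a good leaving group. It expected the loss of both charges to give a strong driving force. It thought the pyrrolidine ring should stabilise the cation and weaken its electrophilicity somewhat. It argued that the cyclohexane ring and the isopropyl group should hinder the approach. The forecaster judged the balance of these effects and named one figure for the barrier.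

The forecaster reasoned that loss of the hydroxyl proton would make O2 a strong nucleophile. It expected O2-C3 to be clearly formed but long at the saddle point. It thought the tetrahedral carbon would weaken the link from C3 to the charged ring. It expected C3-N9 to be stretched but unbroken.

Now I turn to the calculation. The neural network potential OrbMol v2 gave the energies and structures. The potential mimics ωB97M-V/def2-TZVPD. The electronic energies were corrected by a small network taught on similar steps at the potential's target DFT level. The measure is gas-phase electronic energy, from the path's first minimum; in that minimum the molecules lie together as one complex.

I take the energy of the step. The computation yields a barrier that comes to 10.7 kcal/mol. The blind guess of 14.0 kcal/mol for the barrier lay 3.3 kcal/mol too high. The overall step comes with a -10.9 kcal/mol reaction energy between the path's two minima, where the products remain together as one complex. Only one starting conformer and arrangement of the partners was followed.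

I turn to the proton. In the reactant I read O2-H2 measuring 1.00 Å in the path's first minimum. At the transition state I read O2-H2 measuring 1.31 Å at the saddle point, beside an H2-O6 separation of 1.13 Å at the transition state. The product has H2-O6 measuring 0.98 Å at the path's product end.

I want the bond orders too. GFN2-xTB yielded the Wiberg bond orders. For the proton I find a bond order of 0.28 for O2-H2 in the transition state and a bond order of 0.54 for H2-O6. In the carboxylate I find a bond order of 1.31 for C4-O6.

Now I take the new bond to the carbonyl carbon. The computed saddle point has O2-C3 of length 1.92 Å. The forecast of 1.70 Å for O2-C3 was 0.22 Å too short. The same picture carries a bond order of 0.36 for O2-C3. The ester has O2-C3 of length 1.36 Å at the product end of the path.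

That leaves the bond to the pyridine ring. In the reactant I read C3-N9 measuring 1.48 Å at the path's reactant end. The saddle point carries a bond order of 0.81 for C3-N9 at the saddle and C3-N9 measuring 1.54 Å at the transition state. The guess of 1.75 Å for C3-N9 proved 0.21 Å too long. Zero-point energy is missing from the electronic energies, while a hydrogen moves in this step. The drawing leaves out a hydrogen bond from a hydrogen on nitrogen that stays on its atom to an oxygen (one bond from C4), present at all three points. The path ends with the pyridine off the carbon, and a shallow adduct in between cannot be ruled out at the reference level.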